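Here are two cases for today, with labels on the reacting atoms: the first reaction is `[C-:9]#[O+:4].C/C=[C:8](\N)[NH:3]O>>C/C=[C:8](\N)[C:9](=[O:4])[NH:3]O`, and the second reaction is `N=[CH2:5].N=[C:1]=[O:7]>>[H]/N=[CH:1]\[O:7]/[CH:5]=N\[H]`.

Start with the first reaction. What goes in? On one side you have carbon monoxide, `[C-:9]#[O+:4]`, with carbon C9 triply bonded to oxygen O4, a negative formal charge on C9 and a positive one on O4. Beside it stands `C/C=[C:8](\N)[NH:3]O`. Read that chain from the left: a methyl group, then a carbon double-bonded to C8; C8 carries an amino group and also N3; N3 carries one hydrogen and a hydroxyl group.

Now follow the atoms to the product, `C/C=[C:8](\N)[C:9](=[O:4])[NH:3]O`. You find C9 standing between C8 and N3. C9-C8 forms, N3-C9 forms, and N3-C8 breaks. C9-O4, drawn as a triple bond at the start, is drawn as a double bond at the end. C8 keeps its double bond to the neighbouring carbon and its amino group, and it swaps N3 for C9. N3 keeps its hydrogen and its hydroxyl group, and it swaps C8 for C9. What is new at the end is a carbonyl group at C9, set between the alkene carbon C8 and the nitrogen N3. At the transition state three of the four named atoms form a ring, and a bond that changes lies outside it.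

Each barrier is counted from the separated molecules; all stand at ωB97M-V/def2-TZVP on geometries from B3LYP-D3(BJ)/def2-SVP in the gas phase. A frequency calculation at B3LYP-D3(BJ)/def2-SVP gives the zero-point and thermal terms; the temperature is 298.15 K. For the first reaction, in kcal/mol: 68.8 in electronic energy, 69.1 with zero-point energy, 67.9 as an enthalpy, 79.9 as a free energy (harmonic, 1 atm), 78.0 as a free energy (low modes after Grimme, 1 M).

Turn now to the second reaction, where methanimine, `[CH2:5]=N`, meets isocyanic acid, `N=[C:1]=[O:7]`. Methanimine has a carbon, C5, double-bonded to a nitrogen that bears one hydrogen; C5 itself bears two hydrogens, and H5 is one of them. Isocyanic acid is a short chain of nitrogen, carbon C1 and oxygen O7, with a double bond on each side of C1 and one hydrogen on the nitrogen.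

What changes? H5 leaves C5 and ends on C1: C5-H5 breaks and C1-H5 forms. O7 takes on C5 as a new neighbour: C5-O7 forms. C1-O7 drops to a single bond. You can say it in one line: C5 gives H5 to C1 and takes O7 in its place. Each nitrogen keeps its hydrogen and its double bond to carbon. The product, `[H]/N=[CH:1]\[O:7]/[CH:5]=N\[H]`, is a single chain of five heavy atoms: nitrogen, C1, O7, C5, nitrogen. Each of its two carbons bears one hydrogen. At the transition state the reacting atoms C1, H5, C5 and O7 form a ring of four atoms.

The barrier of the second reaction, kind by kind, in kcal/mol: 73.7 (electronic energy), 73.0 (with zero-point energy), 71.9 (enthalpy), 83.3 (free energy, harmonic, 1 atm), 81.5 (free energy, low modes after Grimme, 1 M). From 1 atm to 1 M both free-energy barriers fall by 1.9 kcal/mol at 298.15 K (RT ln 24.46): in each reaction two molecules become one saddle point. What is left of the last step once the standard state is set aside, 0.0 in the first reaction and +0.1 kcal/mol in the second, is the low modes' treatment after Grimme.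

Read the drawings across now. In each reaction two bonds form and one breaks, and a fourth bond stays in place and is drawn with one line fewer. Each time that fourth bond joins carbon to oxygen. None of the drawn molecules contains a ring, and every atom at the start is there at the end. The atoms that take on new neighbours are another matter. In the first reaction the incoming carbon C9 keeps O4 as an end atom and takes on C8 and N3. In the second reaction O7 becomes a bridge between carbons, and C1 takes on H5. Look also at where the hydrogens sit. In the first reaction they stand on the methyl group, the alkene carbon, the amino group, N3 and the hydroxyl group, and each stays on its atom. In the second reaction they stand on C5 and on the nitrogens, and H5 moves.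

Now hold the two drawings next to each other: in the second reaction a hydrogen is among the atoms whose bonds form or break, in the first reaction none is; both start from two molecules and end as one; the two are paired because their electronic barriers lie within 5.0 kcal/mol, their heavy atoms within three, they share no molecule and are not of one class. In electronic energy the second reaction's barrier is the higher by 4.9 kcal/mol, in free energy (low modes after Grimme, 1 M) by 3.5 kcal/mol: the gap has shrunk by 1.4 kcal/mol. Zero-point energy gives +1.0, the step to enthalpy -0.1, the step to free energy +0.6 and the last step -0.1 kcal/mol to the first reaction's barrier less the second's; a plus raises the first reaction's barrier against the second's. Of the four steps zero-point energy moves the gap most; among pairs of this kind (a hydrogen at the changing bonds in one reaction alone; both from two molecules to one) chosen as this one is, computed alike, in which one step leads at all, it is that step in 57 of every 100. Zero-point energy shifts the second reaction's barrier by -0.7 and the first reaction's by +0.3 kcal/mol; the lower of the two steps is the second reaction's.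

In the drawing of the second reaction, C5-H5 breaks at the carbon of methanimine, the carbon that carries the double bond to nitrogen. The drawings show eight bonds to hydrogen at the start of the first reaction and four at the start of the second. Above 2,500 cm-1 the first reaction has eight modes in the two separate molecules and eight at the saddle point, the second four and three; in both the first count equals the number of bonds to hydrogen atoms; C5-H5, the one bond to hydrogen that breaks in the second reaction, stands beside one such mode that is missing at its saddle point; the first reaction has no bond to hydrogen that breaks and keeps every such mode. Of the two zero-point steps the modes above 2,500 cm-1 give -0.7 in the first reaction and -4.0 kcal/mol in the second, the lower in the second reaction; all other modes together give +1.0 in the first and +3.3 kcal/mol in the second. In this pair, as in 67 of 100 of its kind, the lower zero-point step is that of the reaction with a hydrogen among the atoms whose bonds form or break; here every pair of the kind is counted, whichever step leads, and only the two zero-point steps are compared. In the second reaction one stretch of a bond to hydrogen, a mode above 2,500 cm-1, is there in the two separate molecules and not at the saddle point: that of the bond that breaks; its zero-point energy comes off the barrier; all other modes together close again 2.3 kcal/mol of the gap of 3.3 kcal/mol that the modes above 2,500 cm-1 put between the two zero-point steps.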